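Let us start with what stands on the board. `[CH2:8]=[S+:5][O-:1]` has a bare methylene end, C8, bonded to the central sulfur S5, and S5 carries the terminal oxygen O1, with a formal plus charge on S5 and a formal minus charge on O1. The other partner, `C1C[CH:9]=[CH:6]C1`, is a ring of five carbons with one double bond, between C9 and C6. Each of those two carbons carries one hydrogen and one ring methylene, and a third methylene links those two methylenes. We see nothing on C8 beyond its two hydrogens and S5, and nothing on C9 or C6 beyond a hydrogen and the ring.

What has to happen? We write the change as `[CH2:8]=[S+:5][O-:1].C1C[CH:9]=[CH:6]C1>>C1C[C@H:9]2[CH2:8][S:5][O:1][C@H:6]2C1`. C8 needs a new bond to C9, and O1 needs a new bond to C6. The C8-C9 bond forms, the O1-C6 bond forms, C8-S5 drops to a single bond and C9-C6 drops to a single bond. In the product, `C1C[C@H:9]2[CH2:8][S:5][O:1][C@H:6]2C1`, the atoms C8, S5, O1, C6 and C9 make a ring of five atoms, and that ring shares the C9-C6 edge with the ring of five carbons.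

Where, then, is the fork? We cannot find it in the bonds. The endo path and the exo path start from the same two molecules, make the same two bonds and end at the same drawn product. On both, the reacting atoms form a ring of five atoms at the transition state. The names endo and exo are what we have to tell the two apart.

What would one expect from the structures alone? The forecaster reasoned that the alkene carried no conjugating group that could reward the endo arrangement. It reasoned that contact between the ring methylenes and the dipole framework would remain as the deciding factor. The forecaster judged that this contact would cost more in repulsion on the endo path than on the exo path. The forecaster expected that the exo transition state would be the lower one. The forecaster also guessed a figure for the gap between the two.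

What follows is electronic energy at ωB97M-V/def2-TZVP on geometries from B3LYP-D3(BJ)/def2-SVP in the gas phase wherever nothing else is named, with each barrier counted from the separated molecules. The blind forecast that the exo path would have the lower barrier holds: the barrier in electronic energy above the separated molecules at ωB97M-V/def2-TZVP//B3LYP-D3(BJ)/def2-SVP in the gas phase on the endo path, 19.5 kcal/mol, is higher than that on the exo path, 18.0 kcal/mol. On the size of the gap, the blind forecast of 1.5 kcal/mol for the gap by which the exo path would lie below the other, both barriers taken in electronic energy above the separated molecules at ωB97M-V/def2-TZVP//B3LYP-D3(BJ)/def2-SVP in the gas phase, came out exactly right, which counts as a hit.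

Next we follow each path to its transition state and ask how far the bonds have come. By bond order is meant the Wiberg bond order in the IAO basis, at B3LYP-D3(BJ)/def2-SVP. We draw both saddle points on the board, one beside the other. For where they stand along the reaction, the transition state is early in both paths. On the progress of the two new bonds, the two paths are about the same in the mean share of their change in bond order that the two forming bonds have made, the share of its change in bond order that C8-C9 has made, the share of its change in bond order that O1-C6 has made and the synchronicity, all at the transition state.

That brings us back to the pair of barriers. In the calculation, the exo path is favoured over the endo path, of the paths computed. Between the two saddle points, the barrier in electronic energy above the separated molecules at ωB97M-V/def2-TZVP//B3LYP-D3(BJ)/def2-SVP in the gas phase of the endo path lies 1.5 kcal/mol above that of the exo path.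

Now we turn to the product side, which both paths share. There, the reaction energy in electronic energy between the separate, relaxed molecules of the two sides at ωB97M-V/def2-TZVP//B3LYP-D3(BJ)/def2-SVP in the gas phase on the exo path, -39.6 kcal/mol, and that on the endo path, -39.6 kcal/mol, are about the same. Beside the gap we write one last comparison: the barrier in electronic energy above the separated molecules at B3LYP-D3(BJ)/def2-SVP in the gas phase on the exo path, 7.4 kcal/mol, and that on the endo path, 8.3 kcal/mol, are about the same.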